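The bonds to be made and broken carry their atom labels in the reaction `O=C[C:8](C[CH2:3][C:9](=O)[OH:2])=[O:7]>>O=C[C:8]1([OH:7])C[CH2:3]1.O=[C:9]=[O:2]`. A class here gathers steps in which the same bonds change; in this step a carbon-carbon bond forms, a hydrogen-oxygen bond forms, a carbon-carbon bond breaks, a hydrogen-oxygen bond breaks, a carbon-oxygen single bond becomes a double bond and a carbon-oxygen double bond becomes a single bond; its fellow members are steps that start from one molecule, from two public data sets, recomputed here. Membership goes by the changing bonds and by which of them share an atom, not by what else the molecule bears; the largest member has 10 non-hydrogen atoms.

The reactant `O=C[C:8](=[O:7])C[CH2:3][C:9](=O)[OH:2]` is an open chain of five carbon atoms. One end of the chain is a formyl group, and the other is a carboxylic acid group with its carbon labelled C9. C9 bears a doubly bonded oxygen, the hydroxyl oxygen O2 and the methylene carbon C3, and O2 carries H2. A further methylene group links C3 to the ketone carbon C8. C8 bears the ketone oxygen O7, the formyl group and that further methylene group. In the step, C3-C8 forms and C3-C9 breaks. O7-H2 forms and O2-H2 breaks, with H2 bonded to O2 in the reactant and to O7 in the product. C9-O2 rises to a double bond, and C8-O7 drops to a single bond. At the saddle point the reacting atoms C3, C8, O7, H2, O2 and C9 form a ring of six atoms. New in the product `O=C[C:8]1([OH:7])C[CH2:3]1` is a three-membered carbon ring, closed by C3-C8 and completed by the methylene carbon between C3 and C8; C8 now bears a hydroxyl group beside its formyl group. The other product, `O=[C:9]=[O:2]`, is carbon dioxide, with C9 doubly bonded to O2 and to its second oxygen.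

The two barriers are taken from the minimum at the reactant end of the path; one level serves throughout, B3LYP-D3(BJ)/def2-SVP, for geometries and harmonic frequencies too; free energies are for an ideal gas at 1 atm, 298.15 K; in this class one molecule passes through the saddle point. A free energy of activation holds more than the electronic barrier: the changes in zero-point energy and thermal enthalpy, and the entropy change times minus the temperature. This step has an electronic barrier of 51.9 kcal/mol; in free energy it stands at 48.8 kcal/mol: a correction of -3.1 kcal/mol. 162 steps of the class are counted: their median correction is -2.6 kcal/mol, and four of five run from -4.0 kcal/mol to -1.5 kcal/mol; this step's correction lies inside that range. With 2.6 kcal/mol taken off, the electronic barrier met the barrier in free energy within 1.4 kcal/mol in at least four of five counted steps; the same serves for a further step of the class. Here: 51.9 kcal/mol less 2.6 kcal/mol leaves 49.3 kcal/mol, against 48.8 kcal/mol computed: 0.5 kcal/mol apart, inside the margin.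

How often such an estimate holds was counted on some computed cases of the class; for further cases it may hold less often.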